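Two bonds have to break in `C[C@H:1]1[CH:8]=[C:2](Cl)[CH2:9][O:3][C:6]1=O>>C/[CH:1]=[CH:8]/[C:2](Cl)=[CH2:9].O=[C:6]=[O:3]`: C1-C6 and C9-O3. The step drawn here, read from left to right, is a retro-hetero-Diels-Alder loss of carbon dioxide from a 3,6-dihydro-2-pyranone to a diene. The reactant is a six-membered ring of C1, C8, C2, C9, O3 and C6, with O3 as its one ring oxygen. C6 is the carbonyl carbon and bears a further oxygen outside the ring. C1 carries a methyl group and one hydrogen, and it is the one stereocentre drawn. C2 carries the chlorine, and C9 is a methylene carbon. The ring's double bond stands between C8 and C2. C6 leaves with both its oxygens as carbon dioxide, in which O3-C6 rises to a double bond. In the diene, C1-C8 rises to a double bond, drawn trans, C2-C9 rises to a double bond, and C8-C2 drops to a single bond. As its zero a barrier has the reactant at its lowest located minimum; a solvent model enters by single points alone, on the geometries optimised in the gas phase; the level is B3LYP-D3(BJ)/def2-SVP throughout, and the kind of energy is electronic. This step has a barrier of 41.0 kcal/mol in the gas phase and one of 40.1 kcal/mol in a conductor-like polarizable continuum model of toluene, and the shift is -0.9 kcal/mol. Taking the 493 counted steps of the class together, this change of medium moves the barrier by -1.2 kcal/mol in the median; -2.2 kcal/mol to -0.4 kcal/mol covers eight of ten steps; this step, itself counted, lies within that span. As for a further step of this class, the estimate of the barrier in the conductor-like model of toluene is the value in the gas phase less 1.2 kcal/mol; that estimate has a margin of 1.0 kcal/mol, the farthest that the span runs from its median; no error of a continuum model is in that margin, only the spread of the shift; more than half of the median shift is margin here (1.0 kcal/mol of 1.2 kcal/mol): the direction carries to a further step, the size much less so. On the present step 41.0 kcal/mol less 1.2 kcal/mol comes out at 39.8 kcal/mol, and the calculation in the conductor-like model of toluene has 40.1 kcal/mol, a distance of 0.3 kcal/mol, inside the margin; with nothing taken off the gap would be 0.9 kcal/mol.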